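`CCC/[C:6](C)=[S+:2]/[O-:5].C[C:8]#[C:7]C(F)(F)F`

Five atoms make up the ring in which the bonds change: C6, S2, O5, C8 and C7. Three of them, C6, S2 and O5, stand in a row in one partner. The other two, C7 and C8, are the ends of the triple bond in the other partner. The reaction as drawn is `CCC/[C:6](C)=[S+:2]/[O-:5].C[C:8]#[C:7]C(F)(F)F>>CCC[C@:6]1(C)[S:2][O:5][C:8](C)=[C:7]1C(F)(F)F`.

As drawn, from left to right, this step is a 1,3-dipolar cycloaddition of a sulfine (a thiocarbonyl oxide) to an alkyne.

In `CCC/[C:6](C)=[S+:2]/[O-:5]`, C6 carries a methyl group and a propyl group and is doubly bonded to S2. S2 bears the formal positive charge, and O5, bonded to S2, bears the formal negative charge. In `C[C:8]#[C:7]C(F)(F)F`, C8 carries a methyl group and C7 carries the trifluoromethyl group.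

The ring closes in `CCC[C@:6]1(C)[S:2][O:5][C:8](C)=[C:7]1C(F)(F)F`, where C6 is bonded to C7 and O5 is bonded to C8. Read round the drawn ring, the atoms run C6, S2, O5, C8, C7 and back to C6. Two bonds form, C6-C7 and O5-C8. C6-S2 drops to a single bond, and C7-C8 drops to a double bond. The methyl group stays on C8 and the trifluoromethyl group stays on C7.

That leaves several questions open. Where on the path does the transition state lie, and how high is it? How many stages does the path have? Where does each of the two new bonds reach its halfway mark? And how far does the path still run past the last point told?

For all that comes, the level is B3LYP-D3(BJ)/def2-SVP in the gas phase and the energies are given in electronic energy, unless something else is named; a barrier is counted from the complex of the two partners. Likewise, bond orders are Wiberg bond orders in the IAO basis and charges are IAO charges.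

On the path, the things to look at are the two gaps between the partners, C6-C7 and O5-C8, and the energy that goes with them. In the calculation, at 3% of the stretch of the path in which the bonds change the electronic energy at B3LYP-D3(BJ)/def2-SVP in the gas phase is 12.4 kcal/mol above the complex of the two partners, with C6-C7 at 2.69 Å (bond order 0.05), O5-C8 at 2.50 Å (0.07).

Where is the crest? On the computed path, the transition state lies at 39% of the stretch of the path in which the bonds change. Judged by how far the bond changes have come, the transition state is early.

How high is that crest? The climb comes out as a barrier of 20.7 kcal/mol in electronic energy above the complex of the two partners at B3LYP-D3(BJ)/def2-SVP in the gas phase. The other figure for the same climb is a barrier of 27.1 kcal/mol in electronic energy above the complex of the two partners at ωB97M-V/def2-TZVP//B3LYP-D3(BJ)/def2-SVP in the gas phase.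

How many stages are there? The path runs in one stage.

Now the two new bonds, each taken on its own. Where does each one reach its halfway mark? C6-C7 is half changed at 53% of the stretch of the path in which the bonds change, and O5-C8 is half changed at 54% of that stretch.

Beyond the crest, the same two distances and the energy are again the things to read. Next, at 75% of the stretch of the path in which the bonds change the electronic energy at B3LYP-D3(BJ)/def2-SVP in the gas phase is 5.8 kcal/mol below the complex of the two partners, with C6-C7 at 1.93 Å (bond order 0.78), O5-C8 at 1.60 Å (0.86). At 75% of that stretch the path is not yet at its end: the energy there lies 46.5 kcal/mol above the minimum at the product end of the path. The calculation gives a -52.3 kcal/mol reaction energy in electronic energy between the minima at the two ends of the path at B3LYP-D3(BJ)/def2-SVP in the gas phase. Oxidised sulfur needs a larger basis than def2-SVP. With the geometries unchanged, a better level, ωB97M-V/def2-TZVP, gives this step a reaction energy of -44.9 kcal/mol.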